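`O=[C:5]=[CH2:9].COC(=O)OC[CH:3]=[O:4]`

C9-C3 has to form and C5-O4 has to form, while C9-C5 drops to a single bond and C3-O4 drops to a single bond. Read off the drawing, C9 is the methylene end of `[CH2:9]=[C:5]=O` and C3 is the aldehyde carbon of `COC(=O)OC[CH:3]=[O:4]`. C5 is the carbonyl carbon of the first partner and O4 is the aldehyde oxygen of the second. The product `COC(=O)OC[C@@H:3]1[CH2:9][C:5](=O)[O:4]1` holds a four-membered ring. The chain on C3 stays as drawn.

What has to be known before anyone quotes a barrier for this step? The first thing is where the structures come from. The saddle point and the minima on both sides were optimised at B3LYP-D3(BJ)/def2-SVP, and every other level here is a single point on those geometries. The second thing is the convention for the energies. The level is B3LYP-D3(BJ)/def2-SVP in the gas phase and the energies are given in electronic energy, unless something else is named; a barrier is counted from the separated molecules.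

How high is the barrier at the geometry's own level? The calculation gives a barrier in electronic energy above the separated molecules at B3LYP-D3(BJ)/def2-SVP in the gas phase that comes to 21.1 kcal/mol. And what lies at the end of the step? Here the computed value is a reaction energy in electronic energy between the separate, relaxed molecules of the two sides at B3LYP-D3(BJ)/def2-SVP in the gas phase that comes to -32.9 kcal/mol.

A careful reader will ask next what those two values are worth once the level changes. Three further levels can answer, and each has to be asked the same things: what barrier, what reaction energy, and what shift against the geometry's own level?

Take B3LYP/def2-SVP, which keeps the basis set of the geometry's own level. For the saddle point it returns a barrier in electronic energy above the separated molecules at B3LYP/def2-SVP//B3LYP-D3(BJ)/def2-SVP in the gas phase that comes to 25.9 kcal/mol. For the two sides it returns a reaction energy in electronic energy between the separate, relaxed molecules of the two sides at B3LYP/def2-SVP//B3LYP-D3(BJ)/def2-SVP in the gas phase that comes to -29.0 kcal/mol. As for the shift, going from B3LYP-D3(BJ)/def2-SVP to B3LYP/def2-SVP//B3LYP-D3(BJ)/def2-SVP, in electronic energy in the gas phase, raises the barrier, counted from the separated molecules, by 4.7 kcal/mol.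

What happens when the functional and the basis set are both replaced? The next level is one such case. Its answer for the saddle point is a barrier in electronic energy above the separated molecules at PBE0-D3(BJ)/def2-TZVP//B3LYP-D3(BJ)/def2-SVP in the gas phase that comes to 21.3 kcal/mol. Its answer for the two sides is a reaction energy in electronic energy between the separate, relaxed molecules of the two sides at PBE0-D3(BJ)/def2-TZVP//B3LYP-D3(BJ)/def2-SVP in the gas phase that comes to -36.3 kcal/mol. The shift needs stating as well: going from B3LYP-D3(BJ)/def2-SVP to PBE0-D3(BJ)/def2-TZVP//B3LYP-D3(BJ)/def2-SVP, in electronic energy in the gas phase, moves the barrier, counted from the separated molecules, by 0.2 kcal/mol, which counts as about the same.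

One level remains to be questioned, again with its own functional and its own basis set. On the same structures the calculation arrives at a barrier in electronic energy above the separated molecules at M06-2X/6-311+G(d,p)//B3LYP-D3(BJ)/def2-SVP in the gas phase that comes to 26.9 kcal/mol. The two sides then stand at a reaction energy in electronic energy between the separate, relaxed molecules of the two sides at M06-2X/6-311+G(d,p)//B3LYP-D3(BJ)/def2-SVP in the gas phase that comes to -31.7 kcal/mol. Last comes the shift for this case: going from B3LYP-D3(BJ)/def2-SVP to M06-2X/6-311+G(d,p)//B3LYP-D3(BJ)/def2-SVP, in electronic energy in the gas phase, raises the barrier, counted from the separated molecules, by 5.8 kcal/mol.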